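What do I have? I look at `CCC[C:1]#[N+:2][S-:5]`. The propyl group sits on C1. C1 is joined to N2, and N2 is joined to S5, so the two ends of this chain are C1 and S5. Now `FC(F)[C:6]#[CH:9]`. The difluoromethyl group sits on C6. C9 carries a hydrogen.

The two ends of the chain have to meet the two alkyne carbons. That can happen in two ways, and I write both down. The substituted carbon at carbon path is `CCC[C:1]#[N+:2][S-:5].FC(F)[C:6]#[CH:9]>>CCC[c:1]1[n:2][s:5][cH:9][c:6]1C(F)F`. Here C1-C6 forms and S5-C9 forms. The propyl group and the difluoromethyl group end up on neighbouring ring carbons. The substituted carbon at sulfur path is `CCC[C:1]#[N+:2][S-:5].FC(F)[C:6]#[CH:9]>>CCC[c:1]1[n:2][s:5][c:6](C(F)F)[cH:9]1`. Here C1-C9 forms and S5-C6 forms. The difluoromethyl group ends up on the ring carbon bonded to sulfur, and C1 has the hydrogen-bearing C9 beside it. Either way the product is a five-membered ring with nitrogen and sulfur side by side.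

What would the structures alone lead one to say? The forecaster reasoned that the propyl and difluoromethyl groups would get in each other's way on neighbouring positions. The forecaster judged that sulfur would tolerate the difluoromethyl group beside it. The forecaster argued that C9 would have the larger coefficient in the acceptor orbital of the alkyne. The forecaster mistakenly reasoned that pairing C1 with C9 and S5 with C6 would match both orbital interactions; in fact the donor orbital of a nitrile sulfide has its larger coefficient on sulfur, which on this argument would pair S5 with C9. The forecaster expected that the substituted carbon at sulfur path would have the lower barrier, and it guessed a figure for the gap between the two.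

One convention now: energies are given in electronic energy at ωB97M-V/def2-TZVP//B3LYP-D3(BJ)/def2-SVP in the gas phase, unless something else is named, and a barrier is counted from the separated molecules. The blind forecast that the substituted carbon at sulfur path would have the lower barrier does not hold: the barrier in electronic energy above the separated molecules at ωB97M-V/def2-TZVP//B3LYP-D3(BJ)/def2-SVP in the gas phase on the substituted carbon at sulfur path, 8.5 kcal/mol, is higher than that on the substituted carbon at carbon path, 6.2 kcal/mol. On the size of the gap, the blind forecast of 1.5 kcal/mol for the gap by which the substituted carbon at sulfur path would lie below the other, both barriers taken in electronic energy above the separated molecules at ωB97M-V/def2-TZVP//B3LYP-D3(BJ)/def2-SVP in the gas phase, came out 3.8 kcal/mol too large.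

The substituted carbon at carbon path is favoured over the substituted carbon at sulfur path, of the paths computed. In the calculation, the barrier in electronic energy above the separated molecules at ωB97M-V/def2-TZVP//B3LYP-D3(BJ)/def2-SVP in the gas phase of the substituted carbon at sulfur path lies 2.3 kcal/mol above that of the substituted carbon at carbon path.

Next I walk to each saddle point. What do the changing bonds look like there? I fix a yardstick for progress: by bond order is meant the Wiberg bond order in the IAO basis, at B3LYP-D3(BJ)/def2-SVP. I start at carbon. The optimised structure has C1-C6 at 2.37 Å and S5-C9 at 2.68 Å at the transition state of the substituted carbon at carbon path. How far have those two bonds come? C1-C6 stands at 17% of its change in bond order, and S5-C9 stands at 20% of its change in bond order.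

I cross to sulfur and ask the same two things. The computed saddle point has C1-C9 at 2.31 Å and S5-C6 at 2.76 Å at the transition state of the substituted carbon at sulfur path. C1-C9 stands at 18% of its change in bond order, and S5-C6 stands at 17% of its change in bond order. I compare the two bonds of this saddle point with each other. C1-C9 and S5-C6 are about equally far along at the transition state of the substituted carbon at sulfur path.

Where do the saddle points stand on their paths? The transition state is early in both paths.

Now the two rings at the ends of the paths, `CCCc1nscc1C(F)F` and `CCCc1cc(C(F)F)sn1`. The reaction energy in electronic energy between the separate, relaxed molecules of the two sides at ωB97M-V/def2-TZVP//B3LYP-D3(BJ)/def2-SVP in the gas phase on the substituted carbon at sulfur path, -88.0 kcal/mol, is higher than that on the substituted carbon at carbon path, -89.7 kcal/mol.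

One pair of barriers remains. The barrier in electronic energy above the separated molecules at B3LYP-D3(BJ)/def2-SVP in the gas phase on the substituted carbon at carbon path, 0.6 kcal/mol, is lower than that on the substituted carbon at sulfur path, 4.0 kcal/mol.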